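Which bonds change in `Cc1cc(F)c[n:6]c1.CC(C)[C:8](=[O:5])[O:9][OH:7]>>Cc1cc(F)c[n+:6]([O-:7])c1.CC(C)[C:8]([OH:5])=[O:9]`, and what barrier does this step have?

As drawn, from left to right, this step is an oxidation of a pyridine at nitrogen to its N-oxide by a peracid.

Two bonds have to be made, N6-O7 and H7-O5, and two have to be broken, O7-H7 and O7-O9. The pyridine `Cc1c[n:6]cc(F)c1` is a six-membered ring of five carbons and N6. N6 carries no hydrogen and no substituent, and a ring carbon bearing a hydrogen stands on each side of it. The methyl group and the fluorine atom stand on the next two ring carbons, and one ring carbon bearing a hydrogen lies between those two. In the peracid `CC(C)[C:8](=[O:5])[O:9][OH:7]`, C8 carries an isopropyl group, a double bond to O5 and a single bond to O9. O9 is joined by a single bond to O7, and O7 bears H7. O7 is the atom that passes to N6, and H7 is the atom that passes to O5. C8-O5 drops to a single bond, and O9-C8 rises to a double bond. In the N-oxide `Cc1cc(F)c[n+:6]([O-:7])c1`, N6 bears O7 by a single bond, with a formal positive charge on N6 and a formal negative charge on O7. In the carboxylic acid `CC(C)[C:8](=[O:9])[OH:5]`, O5 now bears the former H7, and O9 is the carbonyl oxygen on C8.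

Both barriers start from the separated molecules; B3LYP-D3(BJ)/def2-SVP is the level of geometries, harmonic frequencies and energies alike; the gases are ideal, 1 atm each, 298.15 K; in this class two molecules meet at the saddle point. Zero-point energy, thermal enthalpy and entropy all change on the way up; the first two changes, and minus the temperature times the third, make the electronic barrier a free energy of activation. This step's correction, +10.7 kcal/mol, is the barrier in free energy, 23.9 kcal/mol, less the electronic barrier, 13.2 kcal/mol. +10.8 kcal/mol is the entropy term by itself: where two molecules moved and turned freely, one unit does so at the saddle point, and the rest has become vibration. Counted over 58 of the class's steps, the correction has a median of +10.2 kcal/mol; the middle four fifths reach from +9.7 kcal/mol to +12.4 kcal/mol; the step told here lies inside that range. Expect a further step's barrier in free energy to be its electronic barrier plus 10.2 kcal/mol, with a margin of 2.2 kcal/mol, as in at least four of five counted steps of the class. For this step the sum is 23.4 kcal/mol, the computed barrier 23.9 kcal/mol: a gap of 0.5 kcal/mol, inside the margin. On the same geometries the more reliable ωB97M-V/def2-TZVP gives this step an electronic barrier of 24.0 kcal/mol.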